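The exam question is how high the barrier of the step below comes out, and how far that number and the reaction energy differ from one level of theory to the next.

In the labelled reaction `CC[C@:6]12[N:3]=[N:8][C@H:11]([N:9]=[N:7]1)[C:1](C)=[CH:10]2>>CC[c:6]1[n:3][n:8][cH:11][c:1](C)[cH:10]1.[N:9]#[N:7]`, an ethyl group sits on the bridgehead carbon C6, while C11 at the other bridgehead carries a hydrogen. Next to C11 stands C1 with a methyl group, and next to C6 stands C10 with a hydrogen. Three bridges of two atoms each link C6 and C11: the pair N3 and N8, the pair N7 and N9, and the pair C1 and C10. Two bonds break, C6-N7 and N9-C11, and the pair N7 and N9 leaves as `N#N`. The six atoms that stay, C6, N3, N8, C11, C1 and C10, make up the ring of `CC[c:6]1[cH:10][c:1](C)[cH:11][n:8][n:3]1`, which keeps the ethyl group on C6 and the methyl group on C1. The drawing shows no new bond between atoms that were apart in the reactant.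

The step drawn here, read from left to right, is a retro-Diels-Alder loss of dinitrogen from the bicyclic adduct of an azine and an alkyne.

Two questions are open. How high is the barrier between this reactant and these products, and what is the reaction energy? The saddle point and the minima on both sides were optimised at B3LYP-D3(BJ)/def2-SVP, and every other level below is a single point on those geometries. The setting, unless another is named: electronic energy, B3LYP-D3(BJ)/def2-SVP, the gas phase, with a barrier measured from the reactant at its lowest located minimum.

On these terms the step has a barrier that comes to 1.3 kcal/mol above the reactant at its lowest located minimum, in electronic energy at B3LYP-D3(BJ)/def2-SVP in the gas phase. For the overall change the calculation finds a reaction energy of -58.9 kcal/mol between the separate, relaxed molecules of the two sides, in electronic energy at B3LYP-D3(BJ)/def2-SVP in the gas phase.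

What stands in their place at B3LYP/6-31G(d)? The single point on the saddle point yields a barrier that comes to 0.9 kcal/mol above the reactant at its lowest located minimum, in electronic energy at B3LYP/6-31G(d)//B3LYP-D3(BJ)/def2-SVP in the gas phase. For the two sides it yields a reaction energy of -62.6 kcal/mol between the separate, relaxed molecules of the two sides, in electronic energy at B3LYP/6-31G(d)//B3LYP-D3(BJ)/def2-SVP in the gas phase. Going from B3LYP-D3(BJ)/def2-SVP to B3LYP/6-31G(d)//B3LYP-D3(BJ)/def2-SVP, in electronic energy in the gas phase, moves the barrier, counted from the reactant at its lowest located minimum, by 0.4 kcal/mol: the two values count as about the same.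

A further single point comes next, again on the same structures. The step now carries a barrier that comes to 2.6 kcal/mol above the reactant at its lowest located minimum, in electronic energy at PBE0-D3(BJ)/def2-SVP//B3LYP-D3(BJ)/def2-SVP in the gas phase. Its two sides are separated by a reaction energy of -51.3 kcal/mol between the separate, relaxed molecules of the two sides, in electronic energy at PBE0-D3(BJ)/def2-SVP//B3LYP-D3(BJ)/def2-SVP in the gas phase. Going from B3LYP-D3(BJ)/def2-SVP to PBE0-D3(BJ)/def2-SVP//B3LYP-D3(BJ)/def2-SVP, in electronic energy in the gas phase, raises the barrier, counted from the reactant at its lowest located minimum, by 1.3 kcal/mol.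

The remaining level, ωB97X-D/def2-TZVP, brings both another functional and another basis set to these geometries. Its single points give a barrier that comes to 2.0 kcal/mol above the reactant at its lowest located minimum, in electronic energy at ωB97X-D/def2-TZVP//B3LYP-D3(BJ)/def2-SVP in the gas phase. For the overall change they give a reaction energy of -62.7 kcal/mol between the separate, relaxed molecules of the two sides, in electronic energy at ωB97X-D/def2-TZVP//B3LYP-D3(BJ)/def2-SVP in the gas phase. Going from B3LYP-D3(BJ)/def2-SVP to ωB97X-D/def2-TZVP//B3LYP-D3(BJ)/def2-SVP, in electronic energy in the gas phase, moves the barrier, counted from the reactant at its lowest located minimum, by 0.7 kcal/mol: the two values count as about the same.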